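`C[c:1]1[cH:8][cH:6]c(=O)o[cH:3]1.CC(C)(C)[C:7]#[CH:4]`

Notes on the pair, tert-butyl against 4-nitrophenyl. Reading the structures: both members start from the same lactone ring of six atoms, `C[c:1]1[cH:8][cH:6]c(=O)o[cH:3]1`, with a methyl group on C1. C3 sits between C1 and the ring oxygen. C6 sits next to the carbonyl carbon, and C8 lies between C6 and C1. The partner is a terminal alkyne with a hydrogen on C4 and the varied group on C7: `[CH:4]#[C:7]C(C)(C)C` for the tert-butyl member and `[CH:4]#[C:7]c1ccc([N+](=O)[O-])cc1` for the 4-nitrophenyl member. Two bonds form, C6-C4 and C3-C7. In the product C4-C7 is a double bond, and C8-C1 is one as well. The one change therefore stands directly on a reacting atom, C7, which gains a bond. One group is saturated, and the other is a benzene ring with a nitro group opposite the point of attachment.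

The forecaster reasoned that the nitro group would pull electron density through the ring and bring the alkyne's empty orbital down. It reasoned that delocalization into the aryl ring would also help the partly formed bonds. The tert-butyl group would offer only a weak inductive push, and it should also get in the way at C3-C7. The forecaster expected the 4-nitrophenyl member to have the lower barrier by a clear margin.

Barriers are counted from the separated molecules; unless something else is named they are given in electronic energy, in the gas phase, at ωB97M-V/def2-TZVP//B3LYP-D3(BJ)/def2-SVP. The blind forecast that the 4-nitrophenyl member would have the lower barrier holds: the barrier in electronic energy above the separated molecules at ωB97M-V/def2-TZVP//B3LYP-D3(BJ)/def2-SVP in the gas phase for the 4-nitrophenyl member, 22.6 kcal/mol, is lower than that for the tert-butyl member, 23.7 kcal/mol. On the size of the difference, the blind forecast of 5.0 kcal/mol for the gap by which the 4-nitrophenyl member would lie below the other, both barriers taken in electronic energy above the separated molecules at ωB97M-V/def2-TZVP//B3LYP-D3(BJ)/def2-SVP in the gas phase, came out 3.9 kcal/mol too large. Read from one member to the other, the barrier in electronic energy above the separated molecules at ωB97M-V/def2-TZVP//B3LYP-D3(BJ)/def2-SVP in the gas phase of the 4-nitrophenyl member lies 1.1 kcal/mol below that of the tert-butyl member.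

Now the transition states. The varied group stands on C7. The bond to ask about next is the one that ends there, C3-C7. In the optimised structures, C3-C7 at the transition state of the 4-nitrophenyl member, 2.35 Å, is longer than that bond at the transition state of the tert-butyl member, 2.27 Å. At the other end of the alkyne, C4 meets C6, and there C6-C4 at the transition state of the tert-butyl member, 2.23 Å, is longer than that bond at the transition state of the 4-nitrophenyl member, 2.09 Å. Within the tert-butyl member, C6-C4 at the transition state of the tert-butyl member, 2.23 Å, is shorter than C3-C7, 2.27 Å. Within the 4-nitrophenyl member, C3-C7 at the transition state of the 4-nitrophenyl member, 2.35 Å, is longer than C6-C4, 2.09 Å.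

Distances alone leave open how far the bonding has come. Bond orders are Wiberg bond orders in the IAO basis, at B3LYP-D3(BJ)/def2-SVP. The mean share of their change in bond order that the two forming bonds have made at the transition state of the tert-butyl member, 33%, and that at the transition state of the 4-nitrophenyl member, 34%, are about the same. The transition state is early in both members. For the tert-butyl member taken alone, at the transition state of the tert-butyl member, C6-C4 and C3-C7 are about equally far along. On how evenly the two new bonds change across the pair, the synchronicity at the transition state of the 4-nitrophenyl member, 0.80, is smaller than that at the transition state of the tert-butyl member, 0.99. At the end of the step, the reaction energy in electronic energy between the separate, relaxed molecules of the two sides at ωB97M-V/def2-TZVP//B3LYP-D3(BJ)/def2-SVP in the gas phase for the tert-butyl member, -41.2 kcal/mol, and that for the 4-nitrophenyl member, -41.0 kcal/mol, are about the same.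

Does the barrier go along with the C6-C4 distance at the transition state in this pair?

In this pair the lower barrier in electronic energy above the separated molecules at ωB97M-V/def2-TZVP//B3LYP-D3(BJ)/def2-SVP in the gas phase goes with the shorter C6-C4 distance at the transition state.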